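The three-atom molecule `[CH:2]#[N+:9][NH-:6]` has C2 and N6 as its ends, each with one hydrogen and no other group. As drawn, C2 is joined to N9 by a triple bond and N9 to N6 by a single bond; N9 carries the formal positive charge and N6 the formal negative one. The alkyne `COc1ccccc1C[C:5]#[CH:8]` is terminal: C8 bears a hydrogen, and C5 bears a methylene group. That methylene joins the triple bond to a benzene ring, and a methoxy group stands on the ring carbon next to the one that holds the methylene. C5 is thus the one alkyne carbon with a substituent.

Two bonds must form, and the ends of the two molecules can be paired in two ways. On the path called substituted carbon at carbon, C2-C5 and N6-C8 form: `[CH:2]#[N+:9][NH-:6].COc1ccccc1C[C:5]#[CH:8]>>COc1ccccc1C[c:5]1[cH:2][n:9][nH:6][cH:8]1`. In its product `COc1ccccc1C[c:5]1[cH:2][n:9][nH:6][cH:8]1`, C5, with its methylene group, is bonded to C2 and C8. On the path called substituted carbon at nitrogen, C2-C8 and N6-C5 form: `[CH:2]#[N+:9][NH-:6].COc1ccccc1C[C:5]#[CH:8]>>COc1ccccc1C[c:5]1[nH:6][n:9][cH:2][cH:8]1`. In its product `COc1ccccc1C[c:5]1[cH:8][cH:2][n:9][nH:6]1`, C5 is bonded to N6 and C8. In either product C2, N9 and N6 stay joined in a row and enter a ring of five atoms as three neighbours, and C5 and C8 supply the other two.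

From these structures one would expect the two ends of the three-atom molecule to differ: C2 should be the more electrophilic end and N6 the more nucleophilic one. The forecaster reasoned that the alkyl group on C5 would push electron density toward C8, and that C8 would be the richer end of the alkyne. It reasoned that the best orbital match should therefore pair C2 with C8 and N6 with C5. The forecaster argued that C2 would reach the unsubstituted C8 more readily than the substituted C5. The forecaster expected that the substituted carbon at nitrogen path would have the lower barrier.

Energies are given in electronic energy at ωB97M-V/def2-TZVP//B3LYP-D3(BJ)/def2-SVP in the gas phase and a barrier is counted from the separated molecules, unless something else is named. For the two barriers, the blind forecast that the substituted carbon at nitrogen path would have the lower barrier does not hold: the barrier in electronic energy above the separated molecules at ωB97M-V/def2-TZVP//B3LYP-D3(BJ)/def2-SVP in the gas phase on the substituted carbon at nitrogen path, 8.2 kcal/mol, and that on the substituted carbon at carbon path, 9.2 kcal/mol, are about the same.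

At each transition state the reacting atoms form a ring of five atoms. The question for each path is how far the two new bonds have come at that point, and how evenly they share the work. Here by bond order is meant the Wiberg bond order in the IAO basis, at B3LYP-D3(BJ)/def2-SVP.

Take the pairing of C2 with C5 and N6 with C8. C2-C5 stands at 18% of its change in bond order at the transition state of the substituted carbon at carbon path, and N6-C8 stands at 17% of its change in bond order. In the calculation, at the transition state of the substituted carbon at carbon path, C2-C5 and N6-C8 are about equally far along.

The rival pairing joins C2 to C8 and N6 to C5. C2-C8 stands at 18% of its change in bond order at the transition state of the substituted carbon at nitrogen path, and N6-C5 stands at 14% of its change in bond order. Here too, at the transition state of the substituted carbon at nitrogen path, C2-C8 and N6-C5 are about equally far along.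

Setting the two barriers side by side, the barrier in electronic energy above the separated molecules at ωB97M-V/def2-TZVP//B3LYP-D3(BJ)/def2-SVP in the gas phase of the substituted carbon at carbon path and that of the substituted carbon at nitrogen path lie 0.9 kcal/mol apart, which counts as about the same. On these energies, the substituted carbon at nitrogen path and the substituted carbon at carbon path lie too close to name a winner.

As for the place of the saddle points along the reaction coordinate, the transition state is early in both paths. The forming bonds give the measure of it: the mean share of their change in bond order that the two forming bonds have made at the transition state of the substituted carbon at nitrogen path, 16%, and that at the transition state of the substituted carbon at carbon path, 17%, are about the same. The balance between the two new bonds is expressed by the synchronicity, and the synchronicity at the transition state of the substituted carbon at carbon path, 0.96, is larger than that at the transition state of the substituted carbon at nitrogen path, 0.88.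

On the product side, the reaction energy in electronic energy between the separate, relaxed molecules of the two sides at ωB97M-V/def2-TZVP//B3LYP-D3(BJ)/def2-SVP in the gas phase on the substituted carbon at nitrogen path, -113.1 kcal/mol, is lower than that on the substituted carbon at carbon path, -109.4 kcal/mol. The method that supplied the geometries offers its own pair of barriers: the barrier in electronic energy above the separated molecules at B3LYP-D3(BJ)/def2-SVP in the gas phase on the substituted carbon at nitrogen path, 4.8 kcal/mol, is lower than that on the substituted carbon at carbon path, 6.3 kcal/mol.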